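Let us put the step on the board: `CC(C)c1cc2[c:1]([C:3](=[O:10])[O-:5])[n:4][o:2][c:8]2cc1F>>CC(C)c1cc([C:1]#[N:4])[c:8]([O-:2])cc1F.[C:3](=[O:10])=[O:5]`. A five-membered ring is fused to a benzene ring, and that benzene ring carries an isopropyl group and a fluorine atom. C1 bears the carboxylate, whose carbon is C3; O5 holds the formal negative charge and O10 the double bond. Next to C1 stands N4, which is bonded on to O2, and O2 is attached to C8 of the benzene ring.

As drawn, from left to right, this step is a Kemp decarboxylation, in which a 1,2-benzisoxazole-3-carboxylate loses carbon dioxide as the N-O bond breaks, drawn as one step.

On the right of the arrow, C3 has left as carbon dioxide, and O5-C3 rises to a double bond. C3-C1 breaks and N4-O2 breaks. C1-N4 rises to a triple bond, the cyano group, and O2 stays on C8, now carrying the formal negative charge.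

What do we have to ask? How high is the saddle point between these two ends? When somebody says "the barrier", which number do they mean, and how does it read in each kind of energy? What does it read when other levels are applied to the same structures? And where does the step land?

We fix the convention here: what follows is electronic energy at ωB97M-V/def2-TZVP on geometries from B3LYP-D3(BJ)/ma-def2-SVP (with p functions on hydrogen) in a conductor-like polarizable continuum model of acetonitrile, with each barrier counted from the reactant at its lowest located minimum, wherever nothing else is named; the geometries were optimised in that medium too. The calculation places the saddle point at a barrier of 27.8 kcal/mol above the reactant at its lowest located minimum, in electronic energy at ωB97M-V/def2-TZVP//B3LYP-D3(BJ)/ma-def2-SVP (with p functions on hydrogen) in a conductor-like polarizable continuum model of acetonitrile.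

Now we walk through the kinds of energy, one at a time. With the zero-point term included, the climb comes out as a barrier of 24.9 kcal/mol above the reactant at its lowest located minimum, in electronic energy with zero-point energy at ωB97M-V/def2-TZVP//B3LYP-D3(BJ)/ma-def2-SVP (with p functions on hydrogen) in a conductor-like polarizable continuum model of acetonitrile. For enthalpy we write a barrier of 25.4 kcal/mol above the reactant at its lowest located minimum, in enthalpy at ωB97M-V/def2-TZVP//B3LYP-D3(BJ)/ma-def2-SVP (with p functions on hydrogen) in a conductor-like polarizable continuum model of acetonitrile.

Next comes the quantity that enters a rate equation directly: the cost of reaching the saddle point with all thermal motion counted in. The harmonic treatment gives us a barrier of 23.9 kcal/mol above the reactant at its lowest located minimum, in free energy (harmonic, 1 atm) at ωB97M-V/def2-TZVP//B3LYP-D3(BJ)/ma-def2-SVP (with p functions on hydrogen) in a conductor-like polarizable continuum model of acetonitrile. Now the low modes get their own treatment, and the board carries a barrier of 24.2 kcal/mol above the reactant at its lowest located minimum, in free energy (low modes after Grimme, 1 atm) at ωB97M-V/def2-TZVP//B3LYP-D3(BJ)/ma-def2-SVP (with p functions on hydrogen) in a conductor-like polarizable continuum model of acetonitrile. With the other standard state we write a barrier of 23.9 kcal/mol above the reactant at its lowest located minimum, in free energy (harmonic, 1 M) at ωB97M-V/def2-TZVP//B3LYP-D3(BJ)/ma-def2-SVP (with p functions on hydrogen) in a conductor-like polarizable continuum model of acetonitrile, and beside it a barrier of 24.2 kcal/mol above the reactant at its lowest located minimum, in free energy (low modes after Grimme, 1 M) at ωB97M-V/def2-TZVP//B3LYP-D3(BJ)/ma-def2-SVP (with p functions on hydrogen) in a conductor-like polarizable continuum model of acetonitrile.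

Turning to the level of theory, level after level on the same structures (the saddle point and the minima on both sides, from B3LYP-D3(BJ)/ma-def2-SVP (with p functions on hydrogen)), the barrier in electronic energy above the reactant at its lowest located minimum in a conductor-like polarizable continuum model of acetonitrile reads 20.0 kcal/mol at B3LYP-D3(BJ)/ma-def2-SVP (with p functions on hydrogen), 29.1 kcal/mol at M06-2X/def2-TZVP, 24.2 kcal/mol at PBE0-D3(BJ)/def2-TZVP and 27.8 kcal/mol at ωB97M-V/def2-TZVP.

The path shows a reaction energy that comes to -26.4 kcal/mol between the minima at the two ends of the path, in electronic energy at B3LYP-D3(BJ)/ma-def2-SVP (with p functions on hydrogen) in a conductor-like polarizable continuum model of acetonitrile. The step has a reaction energy that comes to -27.6 kcal/mol between the minima at the two ends of the path, in electronic energy at ωB97M-V/def2-TZVP//B3LYP-D3(BJ)/ma-def2-SVP (with p functions on hydrogen) in a conductor-like polarizable continuum model of acetonitrile.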